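The bonds to be made and broken in `CC[S:7]([CH2:8][CH3:4])=[N:2]C(=O)c1ccncc1>>[CH2:4]=[CH2:8].CC[S:7][NH:2]C(=O)c1ccncc1` are H4-N2, which forms, and H4-C4 and C8-S7, which break. The step drawn here, read from left to right, is a syn elimination of a sulfilimine over five centres, the nitrogen taking the beta hydrogen, giving an alkene and a sulfenamide. The reactant is a sulfilimine whose sulfur, S7, carries two ethyl groups and a double bond to N2. One of those ethyl groups is the reacting one: its methylene carbon C8 is bonded to S7, and its methyl carbon C4 carries H4 beside two further hydrogens. N2 carries no hydrogen in the reactant; its one substituent beyond sulfur is an acyl group, whose carbonyl carbon stands on the pyridine ring at the position opposite the ring nitrogen. The five centres are S7, C8, C4, H4 and N2. The products are ethene, in which C4-C8 rises to a double bond and each carbon bears two hydrogens, and a sulfenamide, in which N2 bears the former H4 and is singly bonded to S7, now two-coordinate. The class here is one where one molecule passes through the saddle point; the barriers stand above the reactant at its lowest located minimum, and B3LYP-D3(BJ)/def2-SVP, gas phase, supplied energies, geometries and harmonic frequencies. The energy that vibrations keep at absolute zero, the zero-point energy, differs between starting point and saddle point: that difference is added to the electronic barrier. This step's correction, -3.9 kcal/mol, is the barrier with zero-point energy, 22.2 kcal/mol, less the electronic barrier, 26.1 kcal/mol. 95 steps of the class are counted: their median correction is -3.7 kcal/mol, and four of five run from -3.9 kcal/mol to -3.5 kcal/mol; this step's correction lies at the lower end of that range. For a further step of the class: its electronic barrier less 3.7 kcal/mol, margin 0.2 kcal/mol: enough in at least four of five counted steps. What the median correction gives here, 22.4 kcal/mol, misses the computed 22.2 kcal/mol by 0.2 kcal/mol: inside the margin. B3LYP-D3(BJ)/def2-SVP puts this step's electronic barrier too low: on the same geometries ωB97M-V/def2-TZVP gives 37.3 kcal/mol.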